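In `COC[SiH2:9][O:1]/[CH:5]=[CH:2]\[C:8](C)=[O:3]>>COC[SiH2:9][O:3]/[C:8](C)=[CH:2]\[CH:5]=[O:1]`, the reacting silicon atom Si9 carries two hydrogens and a methoxymethyl group, and its fourth bond runs to O1. The step drawn here, read from left to right, is a 1,5-shift of a silyl group between the two oxygens of a silyl enol ether of a 1,3-dicarbonyl compound. In the reactant, O1 is bonded to Si9 and to C5, a carbon that bears one hydrogen. C5 is double-bonded to C2, which also bears one hydrogen, and C2 is joined by a single bond to C8. C8 carries a methyl group and is double-bonded to O3, the ketone oxygen, which has no bond to silicon. As drawn, O1 and C8 stand on the same side of the double bond between C5 and C2. The atoms O1, C5, C2, C8 and O3 make up an open chain with an oxygen at each end, and Si9 is attached at one end of it. The molecule holds no ring. The O3-Si9 bond forms and the O1-Si9 bond breaks, and these are the two bonds made or lost outright. Si9 keeps its two hydrogens and its methoxymethyl group throughout. Along the chain, the C8-C2 bond rises to a double bond and the C5-O1 bond rises to a double bond, while the O3-C8 bond drops to a single bond and the C2-C5 bond drops to a single bond. New in the product are a silyl ether at O3, on a carbon C8 that still bears its methyl group, and an aldehyde at C5, whose oxygen O1 now bears no silicon. Counted from the reactant at its lowest located minimum: electronic energies, gas phase, geometries from B3LYP-D3(BJ)/def2-SVP throughout. Between B3LYP-D3(BJ)/def2-SVP and ωB97M-V/def2-TZVP this step's barrier moves by +0.3 kcal/mol: from 7.2 kcal/mol to 7.5 kcal/mol. That move has a median of +0.1 kcal/mol in its class (49 steps computed alike) and runs from -0.5 kcal/mol to +0.5 kcal/mol in eight of ten: this step lies inside that span. The class's median move, +0.1 kcal/mol, is small: what counts on a next step of this class computed alike is the allowance: the barrier at B3LYP-D3(BJ)/def2-SVP with the median added came within 0.6 kcal/mol of the barrier at ωB97M-V/def2-TZVP in eight of ten or more of these steps. Held against this step: the sum, 7.3 kcal/mol, lies 0.2 kcal/mol from the barrier at ωB97M-V/def2-TZVP, 7.5 kcal/mol: inside the allowance.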